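`C[C:4]#[N+:8][CH-:10][C:3](C1CC1)=[C:6](C)[CH3:9]`

Student: How does the hydrogen get from the methyl group over to the nitrile carbon in this ylide, and what does the trip cost?

Tutor: Try a pointed version of that: at the transition state, where does H9 stand between C9 and C4? The step as drawn is `C[C:4]#[N+:8][CH-:10][C:3](C1CC1)=[C:6](C)[CH3:9]>>C/[CH:4]=[N:8]/[CH:10]=[C:3](/C1CC1)[C:6](C)=[CH2:9]`. As drawn, from left to right, this step is a [1,6] shift of hydrogen from a methyl group, cis to the dipole on the far carbon of the vinyl group, to the nitrile carbon of a C-vinyl nitrile ylide, giving a 2-azatriene.

Read the left side atom by atom. C4 carries a methyl group and is triply bonded to N8, which bears the positive charge. N8 is joined to C10, which bears the negative charge. C10 is joined to C3, and C3 carries the cyclopropyl ring and a double bond to C6. C6 holds two methyl groups, and one of them, C9, carries H9.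

On the right, the former H9 sits on C4, and the formal charges are gone. One bond to hydrogen forms, H9-C4, and one breaks, H9-C9. Along the chain, C9-C6 rises to a double bond, C6-C3 drops to a single bond, C3-C10 rises to a double bond, and C4-N8 drops from a triple to a double bond.

That leaves open questions. How long are the two bonds to H9 at the saddle point? Has one of them come further than the other? What has become of the chain by then? Does H9 carry much charge as it crosses?

Take the lengths. The two ends of the path give reference values, H9-C9 at 1.11 Å at the reactant end of the path and H9-C4 at 1.11 Å at the product end of the path. The optimised saddle point has lengths of 1.46 Å for H9-C4 and 1.29 Å for H9-C9 at the transition state.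

Lengths alone leave the progress of each bond open, and for that we turn to bond orders. In what comes next, bond orders are Wiberg bond orders in the IAO basis and charges are IAO charges, at B3LYP-D3(BJ)/def2-SVP. In the calculation, H9-C4 has made 40% of its change in bond order at the transition state, and H9-C9 has made 41% of its change in bond order. At the transition state, H9-C9 and H9-C4 are about equally far along. This is a central transition state.

The chain at this point has C9-C6 with a bond order of 1.25 at the transition state, C3-C10 with a bond order of 1.29 and C6-C3 with a bond order of 1.47. For the link to nitrogen, the calculation has N8-C10 with a bond order of 1.40.

And the charge on the travelling atom? The path starts with H9 with a charge of 0.13 e at the reactant end of the path, and the saddle point has H9 with a charge of 0.12 e at the transition state.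

Now your second question, the cost. For the energies, the setting, unless another is named: electronic energy, ωB97M-V/def2-TZVP//B3LYP-D3(BJ)/def2-SVP, the gas phase, with a barrier measured from the minimum at the reactant end of the path. The path has a single stage. The climb to the saddle point comes out as a 13.6 kcal/mol barrier in electronic energy above the minimum at the reactant end of the path at ωB97M-V/def2-TZVP//B3LYP-D3(BJ)/def2-SVP in the gas phase.

Where does the step end? The calculation closes the path with a -26.2 kcal/mol reaction energy in electronic energy between the minima at the two ends of the path at ωB97M-V/def2-TZVP//B3LYP-D3(BJ)/def2-SVP in the gas phase.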